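`c1cncc(-[n:5]2[n:4][cH:1][n:3][n:7]2)c1>>c1cncc([N-:5][N+:4]#[CH:1])c1.[N:3]#[N:7]`

`COc1ccc(-[n:5]2[n:4][cH:1][n:3][n:7]2)cc1>>COc1ccc([N-:5][N+:4]#[CH:1])cc1.[N:3]#[N:7]`

Read from left to right, both reactions drawn here are of one class: each is a loss of dinitrogen from a 2-substituted tetrazole to a nitrile imine.

One change separates the two drawings, the group on N5. In the 3-pyridyl member it is a pyridine ring, bonded through a carbon two ring bonds away from the ring nitrogen. In the 4-methoxyphenyl member it is a benzene ring with a methoxy group on the carbon across the ring from the point of attachment. The rest is identical: each reactant has a five-membered tetrazole ring, four nitrogens and one carbon, running N5, N4, C1, N3, N7 around the ring, with a hydrogen on C1. Two ring bonds break, C1-N3 and N5-N7, and no new bond forms between atoms that start apart. N3 and N7 leave as dinitrogen, with N7-N3 drawn as a triple bond. N5, N4 and C1 stay linked as an open chain, the nitrile imine: N5 has a formal negative charge, N4 a formal positive charge, and C1-N4 is drawn as a triple bond, with the hydrogen still on C1. The changed group sits directly on N5, a reacting atom, and stays there in the product. The pyridine nitrogen and the methoxy group lie out in that group, several bonds from either breaking bond.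

Gaps of 1.0 kcal/mol or less are left uncalled; the kind of energy and the level stay the same throughout: electronic energy, at B3LYP-D3(BJ)/def2-SVP; no structure is optimised anew in the solvent model: the geometries are the gas-phase ones; either member's barrier starts from the reactant at its lowest located minimum.

In the gas phase the calculation gives 39.2 kcal/mol for the 3-pyridyl member and 41.2 kcal/mol for the 4-methoxyphenyl member; the gap is 2.0 kcal/mol, and the lower barrier is the 3-pyridyl member's.

The barriers in a conductor-like polarizable continuum model of acetonitrile are 40.8 kcal/mol for the 3-pyridyl member and 43.1 kcal/mol for the 4-methoxyphenyl member; the gap is 2.3 kcal/mol, and the lower barrier is the 3-pyridyl member's.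

The change from the gas phase to the conductor-like model of acetonitrile moves the 3-pyridyl member's barrier by +1.6 kcal/mol and the 4-methoxyphenyl member's by +1.9 kcal/mol; the gap, the 4-methoxyphenyl member's barrier less the 3-pyridyl member's, goes from +2.0 kcal/mol to +2.3 kcal/mol: a move of 0.3 kcal/mol.

Among 46 counted pairs that 46 reactions of the class form, the sizes of the moves have these medians: 3.0 kcal/mol for a barrier, 0.4 kcal/mol for a gap; for eight of ten gaps the move is 1.3 kcal/mol or less; 30 of the pairs have a gap that is called in the gas phase: in the conductor-like model of acetonitrile the order is kept in 24 of these, turned round in none and too close to call in 6; the count takes in this pair too.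

Should a further pair of this class come up, the gap in the gas phase stands for the gap in the conductor-like model of acetonitrile, give or take 1.3 kcal/mol in eight cases of ten; a single barrier is another matter: its median move, 3.0 kcal/mol, is at least twice the gap's, 0.4 kcal/mol; none of these numbers says how accurate the continuum model is.

For this pair the gap's move is 0.3 kcal/mol: within the 1.3 kcal/mol that covers eight cases of ten; the 3-pyridyl member has the lower barrier in the gas phase and in the conductor-like model of acetonitrile alike: the order holds.

How often such an estimate holds was counted on some computed cases of the class; for further cases it may hold less often.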